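Look at the step as drawn: `CC[C@@:6]([CH2:5]C)([O-:2])[C:1](c1ccco1)=[O:3]>>CC[C:6](=[O:2])[C@:1](c1ccco1)([CH2:5]C)[O-:3]`. The bond C5-C1 has to form and the bond C6-C5 has to break, so the ethyl group with its methylene end C5 passes from C6 to C1. On the left, C6 carries the alkoxide oxygen O2 and two ethyl groups, and C1 is the carbonyl carbon, with O3 and a furan ring. On the right, O2-C6 rises to a double bond and C1-O3 drops to a single bond. The step drawn here, read from left to right, is an alpha-ketol rearrangement of an alkoxide, a carbon group passing from the carbinol carbon to the carbonyl carbon.

So how high is the barrier of this step? And when you quote it, which number do you mean? One saddle point can carry several, so which kind of energy, which level and which medium belong to yours?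

Fix the convention before any number: unless something else is named, an energy here is an electronic energy at ωB97M-V/def2-TZVP on geometries from B3LYP-D3(BJ)/ma-def2-SVP (with p functions on hydrogen) in a conductor-like polarizable continuum model of water and a barrier is counted from the reactant at its lowest located minimum; the geometries were optimised in that medium too. You start from the bare electronic energy, and there the calculation finds a barrier of 23.7 kcal/mol at ωB97M-V/def2-TZVP//B3LYP-D3(BJ)/ma-def2-SVP (with p functions on hydrogen) in a conductor-like polarizable continuum model of water, in electronic energy, above the reactant at its lowest located minimum.

Now walk along the kinds of energy. What comes with zero-point energy? You get a barrier of 22.0 kcal/mol at ωB97M-V/def2-TZVP//B3LYP-D3(BJ)/ma-def2-SVP (with p functions on hydrogen) in a conductor-like polarizable continuum model of water, in electronic energy with zero-point energy, above the reactant at its lowest located minimum. And with enthalpy? Here you read a barrier of 22.1 kcal/mol at ωB97M-V/def2-TZVP//B3LYP-D3(BJ)/ma-def2-SVP (with p functions on hydrogen) in a conductor-like polarizable continuum model of water, in enthalpy, above the reactant at its lowest located minimum. Free energy is the next stop, with a barrier of 21.9 kcal/mol at ωB97M-V/def2-TZVP//B3LYP-D3(BJ)/ma-def2-SVP (with p functions on hydrogen) in a conductor-like polarizable continuum model of water, in free energy (harmonic, 1 atm), above the reactant at its lowest located minimum.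

The treatment of low modes after Grimme gives each vibration an entropy between that of a harmonic oscillator and that of a free rotor, the softer the vibration, the closer to the rotor, while zero-point energy and enthalpy stay harmonic. With that treatment you have a barrier of 22.0 kcal/mol at ωB97M-V/def2-TZVP//B3LYP-D3(BJ)/ma-def2-SVP (with p functions on hydrogen) in a conductor-like polarizable continuum model of water, in free energy (low modes after Grimme, 1 atm), above the reactant at its lowest located minimum.

What about the standard state? The harmonic treatment gives a barrier of 21.9 kcal/mol at ωB97M-V/def2-TZVP//B3LYP-D3(BJ)/ma-def2-SVP (with p functions on hydrogen) in a conductor-like polarizable continuum model of water, in free energy (harmonic, 1 M), above the reactant at its lowest located minimum. The low modes after Grimme give a barrier of 22.0 kcal/mol at ωB97M-V/def2-TZVP//B3LYP-D3(BJ)/ma-def2-SVP (with p functions on hydrogen) in a conductor-like polarizable continuum model of water, in free energy (low modes after Grimme, 1 M), above the reactant at its lowest located minimum.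

Now keep the geometries and change the level of theory instead. Side by side, the barrier in electronic energy above the reactant at its lowest located minimum in a conductor-like polarizable continuum model of water, always with the saddle point and the minima on both sides as optimised at B3LYP-D3(BJ)/ma-def2-SVP (with p functions on hydrogen), comes to 20.1 kcal/mol at B3LYP-D3(BJ)/ma-def2-SVP (with p functions on hydrogen), 18.6 kcal/mol at B3LYP-D3(BJ)/def2-TZVP, 20.3 kcal/mol at PBE0-D3(BJ)/def2-TZVP, 23.3 kcal/mol at ωB97X-D/def2-TZVP and 23.7 kcal/mol at ωB97M-V/def2-TZVP.

Last comes the medium. How does the barrier respond to a continuum? Going from the gas phase to a conductor-like polarizable continuum model of dichloromethane at B3LYP-D3(BJ)/ma-def2-SVP (with p functions on hydrogen), both on the geometries optimised in a conductor-like polarizable continuum model of water, in electronic energy, raises the barrier, counted from the reactant at its lowest located minimum, by 2.1 kcal/mol. Turn to the next medium: going from the gas phase to a conductor-like polarizable continuum model of acetonitrile at B3LYP-D3(BJ)/ma-def2-SVP (with p functions on hydrogen), both on the geometries optimised in a conductor-like polarizable continuum model of water, in electronic energy, raises the barrier, counted from the reactant at its lowest located minimum, by 2.4 kcal/mol. For the third one, going from the gas phase to a conductor-like polarizable continuum model of water at B3LYP-D3(BJ)/ma-def2-SVP (with p functions on hydrogen), both on the geometries optimised in a conductor-like polarizable continuum model of water, in electronic energy, raises the barrier, counted from the reactant at its lowest located minimum, by 2.4 kcal/mol.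

Where does the step lead? On the right, C1 carries O3 as the alkoxide oxygen, the furan ring and both the ethyl group that moved and nothing else of C6 but the bond to it, and C6 is now a carbonyl carbon. The step has a -3.9 kcal/mol reaction energy at B3LYP-D3(BJ)/ma-def2-SVP (with p functions on hydrogen) in a conductor-like polarizable continuum model of water, in electronic energy, between the minima at the two ends of the path. The path ends with a -5.9 kcal/mol reaction energy at ωB97M-V/def2-TZVP//B3LYP-D3(BJ)/ma-def2-SVP (with p functions on hydrogen) in a conductor-like polarizable continuum model of water, in electronic energy, between the minima at the two ends of the path.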